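`C=CC[N+:7](=[CH2:8])[O-:4].C[C:9](C1CC1)=[CH2:6]`

Five atoms, O4, N7, C8, C9 and C6, make up the ring in which the bonds change at the transition state, and the reaction as drawn names them: `C=CC[N+:7](=[CH2:8])[O-:4].C[C:9](C1CC1)=[CH2:6]>>C=CC[N:7]1[CH2:8][C@:9](C)(C2CC2)[CH2:6][O:4]1`. As drawn, from left to right, this step is a 1,3-dipolar cycloaddition of a nitrone to an alkene.

What can the structures alone tell us? On the left, N7 carries an allyl group and the positive formal charge, O4 carries the negative one, and N7 is double-bonded to C8. In the partner, C9 bears a methyl and a cyclopropyl group and is double-bonded to the methylene end C6. Two bonds form, C8-C9 and O4-C6, while C8-N7 and C9-C6 each drop to a single bond. The transition state is exo, with the methyl group as reference group.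

The structures give no height for that saddle point, so a careful reader has questions. How high is it? Does one number answer that, or does the answer depend on the kind of energy quoted? Before any figure can mean anything, its terms have to be fixed. Unless something else is named, barriers are counted from the separated molecules and given in electronic energy, in the gas phase, at ωB97M-V/def2-TZVP//B3LYP-D3(BJ)/def2-SVP.

Start with the bare electronic energy. The calculation gives a 16.2 kcal/mol barrier above the separated molecules, in electronic energy at ωB97M-V/def2-TZVP//B3LYP-D3(BJ)/def2-SVP in the gas phase.

What happens once zero-point energy is counted? The saddle point then has a 17.8 kcal/mol barrier above the separated molecules, in electronic energy with zero-point energy at ωB97M-V/def2-TZVP//B3LYP-D3(BJ)/def2-SVP in the gas phase. As a shift, at B3LYP-D3(BJ)/def2-SVP in the gas phase, electronic energy with zero-point energy in place of electronic energy raises the barrier, counted from the separated molecules, by 1.6 kcal/mol.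

Enthalpy is next, so the term needs a meaning. The enthalpy of activation is the difference in enthalpy between the transition state and the reactants. For this step the calculation arrives at a 17.0 kcal/mol barrier above the separated molecules, in enthalpy at ωB97M-V/def2-TZVP//B3LYP-D3(BJ)/def2-SVP in the gas phase. Put as a shift, at B3LYP-D3(BJ)/def2-SVP in the gas phase, enthalpy in place of electronic energy moves the barrier, counted from the separated molecules, by 0.8 kcal/mol: the two values count as about the same.

Free energy needs two further things named: the treatment of the low modes and the standard state. Harmonic modes give a 31.9 kcal/mol barrier above the separated molecules, in free energy (harmonic, 1 atm) at ωB97M-V/def2-TZVP//B3LYP-D3(BJ)/def2-SVP in the gas phase. As a shift, at B3LYP-D3(BJ)/def2-SVP in the gas phase, free energy (harmonic, 1 atm) in place of electronic energy raises the barrier, counted from the separated molecules, by 15.7 kcal/mol. Does the treatment of the low modes change that answer? Treating them after Grimme brings a 31.9 kcal/mol barrier above the separated molecules, in free energy (low modes after Grimme, 1 atm) at ωB97M-V/def2-TZVP//B3LYP-D3(BJ)/def2-SVP in the gas phase.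

The standard state remains to be checked. Harmonic modes now give a 30.0 kcal/mol barrier above the separated molecules, in free energy (harmonic, 1 M) at ωB97M-V/def2-TZVP//B3LYP-D3(BJ)/def2-SVP in the gas phase. In shift form, at B3LYP-D3(BJ)/def2-SVP in the gas phase, free energy (harmonic, 1 M) in place of electronic energy raises the barrier, counted from the separated molecules, by 13.8 kcal/mol. The low modes after Grimme give a 30.0 kcal/mol barrier above the separated molecules, in free energy (low modes after Grimme, 1 M) at ωB97M-V/def2-TZVP//B3LYP-D3(BJ)/def2-SVP in the gas phase.

One question is left: where does the step lead? The five-membered ring of `C=CCN1C[C@](C)(C2CC2)CO1` stands at the end of the path. The step has a reaction energy of -19.8 kcal/mol between the minima at the two ends of the path, in electronic energy at B3LYP-D3(BJ)/def2-SVP in the gas phase. The same step has a reaction energy of -26.5 kcal/mol between the minima at the two ends of the path, in electronic energy at ωB97M-V/def2-TZVP//B3LYP-D3(BJ)/def2-SVP in the gas phase.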